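Reactant end of the path, every bond still as drawn in the starting molecule: `FC(F)(F)[C:7]1=[C:6](c2ccco2)[C:8](=[O:4])[C:5](=[O:2])[O:9]1>>[O+:2]#[C-:5].FC(F)(F)[C:7](=[O:9])[C:6](c1ccco1)=[C:8]=[O:4]`. As drawn, from left to right, this step is a loss of carbon monoxide from a furan-2,3-dione to an alpha-oxoketene.

The reactant on its own is `O=C1OC(C(F)(F)F)=C(c2ccco2)C1=O`. Its core is one five-membered ring of four carbons and one oxygen, and a furan ring and a trifluoromethyl group are attached to that core as substituents.

Walking round the ring with the labels, start at O9, the ring oxygen, bonded to C5 and C7. C5 carries O2 as a carbonyl group, and its remaining neighbour is C8. C8 carries O4 as a second carbonyl group and is joined to C6. So the two carbonyl carbons C5 and C8 sit side by side in the ring. C6 and C7 share the ring's carbon-carbon double bond. C6 bears the furan ring, attached through the furan carbon beside the furan oxygen. C7 bears the trifluoromethyl group and also holds O9. C5 carries nothing beyond O2 and its two ring neighbours, and no ring atom carries a hydrogen.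

What has to change to reach the two products? O9-C5 breaks and C5-C8 breaks. These are the two bonds that hold C5 in the ring, and C5 leaves with O2 as `[C-:5]#[O+:2]`. C5-O2 rises to a triple bond, and the drawn product has a formal negative charge on C5 and a formal positive charge on O2. No new pair of atoms gets bonded anywhere in this step: every other change is a change of order between atoms already joined.

On the organic side, O9-C7 rises to a double bond, C6-C7 drops to a single bond, and C8-C6 rises to a double bond. C8-O4 is drawn double at both ends of the step. The ring is gone and the remaining fragment is the open chain `[O:4]=[C:8]=[C:6]([C:7](=[O:9])C(F)(F)F)c1ccco1`. In it, C7 is a ketone carbon bearing O9 and the trifluoromethyl group, C6 is the central carbon bearing the furan ring, and C8 with O4 makes up the ketene end.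

At B3LYP-D3(BJ)/def2-SVP in the gas phase: electronic energies, counted from the minimum at the reactant end of the path; a bond's progress is the share made of its change in Wiberg bond order between the path's two ends. The barrier comes to 30.9 kcal/mol, the reaction energy to +19.9 kcal/mol. The saddle point has O9-C5 at 2.12 Å (bond order 0.21) and C5-C8 at 2.05 Å (bond order 0.38). On the mean the two breaking bonds have come 68% of their way at the saddle point; the 158 steps of its class computed alike show a median of 69%, eight of ten between 65% and 74%: this step lies inside that span. Halved at the median of their reaction energies, +18.8 kcal/mol, these steps show a median of 67% at the saddle points of the less uphill half and of 72% in the other half: in this class the bonds have come less far at the saddle points of the less uphill steps; this step is of the more uphill half. Its class beside two others computed alike, in the order of their median reaction energies; each gives that median and the median of how far the bonds have come at the saddle points: a 1,3-dipolar cycloaddition of a nitrone to an alkyne, 223 steps: -43.3 kcal/mol, 31%; a Wolff rearrangement, 90 steps: -23.2 kcal/mol, 40%; this step's class, 158 steps: +18.8 kcal/mol, 69%. Over the steps of this step's class the bond in O9-C5's place is the further along at the saddle point in 78 of every 100, the one in C5-C8's place in 0; in 22 the two are level or no call can be made; in this step O9-C5 is the further along. On a next step of this step's class allow for 5 points to either side of the class's median: eight of ten or more of its steps lie within that; less far the less uphill that next step is. On the same geometries the more reliable ωB97M-V/def2-TZVP gives this step a reaction energy of +11.0 kcal/mol. At ωB97M-V/def2-TZVP the median reaction energy for this step's class would be about +12 kcal/mol in place of +18.8 kcal/mol. At ωB97M-V/def2-TZVP the median reaction energy for the Wolff rearrangement would be about -33 kcal/mol in place of -23.2 kcal/mol.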